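Step for today: `[CH2:9]=[S+:7][O-:8].CC(C)C(=O)[CH:3]=[CH2:6]>>CC(C)C(=O)[C@@H:3]1[CH2:9][S:7][O:8][CH2:6]1`.

On seeing the structures, the forecaster thought of a three-atom unit with C9 and O8 as its ends that would add across the vinyl double bond. As drawn, from left to right, this step is a 1,3-dipolar cycloaddition of a sulfine (a thiocarbonyl oxide) to an alkene. Names first, for my own use: partner A is `[CH2:9]=[S+:7][O-:8]`, which bears S7, O8 and C9, and partner B is `[CH2:6]=[CH:3]C(=O)C(C)C`, which bears C3 and C6.

What can be read off the drawing: the product has a five-membered ring of C3, C9, S7, O8 and C6, and the carbonyl carbon bearing the isopropyl group stays attached to C3. C9-C3 and O8-C6 are the two bonds that form. C9-S7 drops to a single bond and C3-C6 drops to a single bond.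

Now the forecaster's route to its numbers. It reasoned that the carbonyl group would pull electron density away from C6, which should make C6 the site for attack by the negatively charged O8. The forecaster expected C9 to close onto C3, since the carbonyl group could delocalize the character developing there. It expected O8-C6 to be the tighter of the two forming bonds at the transition state, with C9-C3 lagging at a longer distance. The forecaster reasoned that the step should be quite exothermic, since sigma bonds would form at the cost of pi bonds. It concluded that the transition state should lie early, with both forming bonds still long. The forecaster reasoned that the complex would already orient the partners and that the electronic matching should be good, and it guessed its barrier from these two points.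

Now the calculation, beginning with the geometry. Motion across the saddle point comes as a single imaginary frequency of 425i cm-1. C9-C3 makes up 50% of the stretching of the two forming bonds in the imaginary mode, and O8-C6 makes up 50% of the stretching of the two forming bonds in the imaginary mode.

The optimised structure has C9-C3 at 2.38 Å at the transition state. The forecast of 2.40 Å for C9-C3 was 0.02 Å too long, which counts as a hit. The oxygen end of the unit comes with O8-C6 at 1.97 Å. Turning to this second contact, the forecast of 2.10 Å for O8-C6 was 0.13 Å too long, which counts as a hit. For scale, the finished ring carries C9-C3 at 1.54 Å at the product end of the path and O8-C6 at 1.41 Å.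

Next, how far the bonds have come. Charges are IAO charges and bond orders are Wiberg bond orders in the IAO basis, at B3LYP-D3(BJ)/def2-SVP. The two contacts show C9-C3 with a bond order of 0.30 at the transition state and O8-C6 with a bond order of 0.43. Around the rest of the ring stand C9-S7 with a bond order of 1.42, C3-C6 with a bond order of 1.43 and S7-O8 with a bond order of 1.12. C9-C3 has made 30% of its change in bond order, and O8-C6 has made 42% of its change in bond order. The two forming bonds have made 36% of their change in bond order on average. Along the path the bonds change in one stage. As for the place of the saddle point on the path, the blind forecast that the transition state would be early holds: the saddle point is early.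

Charges next, each atom at both points. O8 starts with a charge of -0.76 e on O8 at the reactant end of the path and then shows a charge of -0.65 e on O8 at the transition state. C9 starts with a charge of -0.57 e on C9 at the reactant end of the path and then shows a charge of -0.46 e on C9 at the transition state. On the alkene side, C6 starts with a charge of -0.20 e on C6 at the reactant end of the path and then shows a charge of -0.14 e on C6 at the transition state. Over each whole molecule the calculation has a net charge of 0.00 e on partner A at the transition state and a net charge of 0.00 e on partner B at the transition state.

Frontier orbitals of the two molecules: partner A has the HOMO of partner A at -7.3 eV at B3LYP-D3(BJ)/def2-SVP and the LUMO of partner A at -2.3 eV at B3LYP-D3(BJ)/def2-SVP. Partner B has the HOMO of partner B at -6.8 eV at B3LYP-D3(BJ)/def2-SVP and the LUMO of partner B at -1.7 eV at B3LYP-D3(BJ)/def2-SVP. Pairing them up, the gap from the HOMO of partner B to the LUMO of partner A at B3LYP-D3(BJ)/def2-SVP, 4.5 eV, is smaller than the gap from the HOMO of partner A to the LUMO of partner B at B3LYP-D3(BJ)/def2-SVP, 5.6 eV.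

Energies at last. What follows is electronic energy at ωB97X-D/def2-TZVP on geometries from B3LYP-D3(BJ)/def2-SVP in the gas phase wherever nothing else is named, with each barrier counted from the complex of the two partners. The step as a whole comes to a reaction energy of -29.1 kcal/mol in electronic energy between the minima at the two ends of the path at ωB97X-D/def2-TZVP//B3LYP-D3(BJ)/def2-SVP in the gas phase.

Each partner pays to reach its shape, and the electronic distortion energy of partner B at B3LYP-D3(BJ)/def2-SVP in the gas phase, 7.8 kcal/mol, is smaller than that of partner A, 12.3 kcal/mol. Against that cost stands an electronic interaction energy of -15.5 kcal/mol between the two distorted partners at the transition state at B3LYP-D3(BJ)/def2-SVP in the gas phase. The first height to note is a barrier in electronic energy above the separated molecules at B3LYP-D3(BJ)/def2-SVP in the gas phase that comes to 4.6 kcal/mol. Next comes a barrier in electronic energy above the complex of the two partners at B3LYP-D3(BJ)/def2-SVP in the gas phase that comes to 11.6 kcal/mol. Keep basis-set superposition in mind: with a double-zeta basis, partners that sit close use each other's basis functions, so the complex and the saddle point both come out a few kcal/mol too low relative to the separated molecules.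

Four continuum treatments of the medium come here. Going from the gas phase to a conductor-like polarizable continuum model of toluene at B3LYP-D3(BJ)/def2-SVP, in electronic energy, raises the barrier, counted from the separated molecules, by 1.1 kcal/mol. Going from the gas phase to the SMD (solvation model based on density) continuum model of toluene at B3LYP-D3(BJ)/def2-SVP, in electronic energy, moves the barrier, counted from the separated molecules, by 0.5 kcal/mol, which counts as about the same. Going from the gas phase to a conductor-like polarizable continuum model of acetonitrile at B3LYP-D3(BJ)/def2-SVP, in electronic energy, raises the barrier, counted from the separated molecules, by 2.0 kcal/mol. Going from the gas phase to the SMD (solvation model based on density) continuum model of acetonitrile at B3LYP-D3(BJ)/def2-SVP, in electronic energy, moves the barrier, counted from the separated molecules, by 0.9 kcal/mol, which counts as about the same.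

Now the other functionals and basis sets on the same geometries. One entry is a barrier in electronic energy above the complex of the two partners at M06-2X/6-311+G(d,p)//B3LYP-D3(BJ)/def2-SVP in the gas phase that comes to 14.6 kcal/mol. Another is a barrier in electronic energy above the complex of the two partners at ωB97X-D/def2-SVP//B3LYP-D3(BJ)/def2-SVP in the gas phase that comes to 15.4 kcal/mol. A third is a barrier in electronic energy above the complex of the two partners at ωB97X-D/6-311+G(d,p)//B3LYP-D3(BJ)/def2-SVP in the gas phase that comes to 16.6 kcal/mol. The reference figure for these notes is a barrier in electronic energy above the complex of the two partners at ωB97X-D/def2-TZVP//B3LYP-D3(BJ)/def2-SVP in the gas phase that comes to 21.4 kcal/mol. The blind forecast of 12.0 kcal/mol for the barrier in electronic energy above the complex of the two partners at ωB97X-D/def2-TZVP//B3LYP-D3(BJ)/def2-SVP in the gas phase was 9.4 kcal/mol too low.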